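The drawn molecule `CC[C@@]1(c2ccc([N+](=O)[O-])cc2)CC(=O)O1` holds a four-membered lactone ring. With labels it reads `CC[C@@:5]1(c2ccc([N+](=O)[O-])cc2)[CH2:1][C:3](=O)[O:9]1`.

Which groups sit on the ring atoms? C5 is the quaternary ring carbon: it bears an ethyl group and a para-nitrophenyl ring, and it is bonded to the methylene carbon C1 and to the ring oxygen O9. C1 is joined to the carbonyl carbon C3, and C3 is joined to O9, which closes the ring. C3 also carries a carbonyl oxygen outside the ring.

In what ways can this ring come apart? Four bonds make up the ring, and they fall into two opposite pairs. Each path cuts one pair and leaves two molecules.

One pair is C1-C5 and O9-C3. On this path C1-C5 and O9-C3 break, C1-C3 rises to a double bond and C5-O9 rises to a double bond. This is the loss of a ketene, `CC[C@@:5]1(c2ccc([N+](=O)[O-])cc2)[CH2:1][C:3](=O)[O:9]1>>CC[C:5](c1ccc([N+](=O)[O-])cc1)=[O:9].O=[C:3]=[CH2:1]`, and it gives `C=C=O` beside `CCC(=O)c1ccc([N+](=O)[O-])cc1`.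

The other pair is C1-C3 and C5-O9. On this path C1-C3 and C5-O9 break, C1-C5 rises to a double bond and O9-C3 rises to a double bond. This is the loss of carbon dioxide, `CC[C@@:5]1(c2ccc([N+](=O)[O-])cc2)[CH2:1][C:3](=O)[O:9]1>>CC[C:5](c1ccc([N+](=O)[O-])cc1)=[CH2:1].O=[C:3]=[O:9]`, and it gives `O=C=O` beside `C=C(CC)c1ccc([N+](=O)[O-])cc1`.

What should the structures alone suggest? The forecaster reasoned that carbon dioxide was an exceptionally stable molecule. The forecaster thought that ketene would be a reactive molecule and costly to form. The forecaster expected that the transition states would inherit a good share of that difference. The nitro group on the aryl ring was thought to narrow the gap a little. The forecaster expected that the loss of carbon dioxide would have the lower barrier by a clear margin.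

Now the barriers. Barriers are counted from the reactant at its lowest located minimum; unless something else is named they are given in electronic energy, in the gas phase, at ωB97M-V/def2-TZVP//B3LYP-D3(BJ)/def2-SVP. The blind forecast that the loss of carbon dioxide path would have the lower barrier holds: the barrier in electronic energy above the reactant at its lowest located minimum at ωB97M-V/def2-TZVP//B3LYP-D3(BJ)/def2-SVP in the gas phase on the loss of carbon dioxide path, 41.0 kcal/mol, is lower than that on the loss of a ketene path, 55.7 kcal/mol. On the margin, the blind forecast of 12.0 kcal/mol for the gap by which the loss of carbon dioxide path would lie below the other, both barriers taken in electronic energy above the reactant at its lowest located minimum at ωB97M-V/def2-TZVP//B3LYP-D3(BJ)/def2-SVP in the gas phase, came out 2.7 kcal/mol too small.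

In the calculation, the loss of carbon dioxide path is favoured over the loss of a ketene path, of the paths computed, and the barrier in electronic energy above the reactant at its lowest located minimum at ωB97M-V/def2-TZVP//B3LYP-D3(BJ)/def2-SVP in the gas phase of the loss of a ketene path lies 14.7 kcal/mol above that of the loss of carbon dioxide path.

The separate molecules on each product side can be compared with the reactant as well. The reaction energy in electronic energy between the separate, relaxed molecules of the two sides at ωB97M-V/def2-TZVP//B3LYP-D3(BJ)/def2-SVP in the gas phase on the loss of carbon dioxide path, -6.9 kcal/mol, is lower than that on the loss of a ketene path, 28.0 kcal/mol.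

What do the two saddle points look like? The charges are IAO charges and the bond orders are of Wiberg's kind, in the IAO basis, at B3LYP-D3(BJ)/def2-SVP. On the loss of a ketene path the saddle point shows lengths of 2.42 Å for C1-C5 and 1.63 Å for O9-C3 at the transition state of the loss of a ketene path. C1-C5 is further along than O9-C3 at the transition state of the loss of a ketene path. On the loss of carbon dioxide path the optimised saddle point has lengths of 1.72 Å for C1-C3 and 2.26 Å for C5-O9 at the transition state of the loss of carbon dioxide path. At the transition state of the loss of carbon dioxide path, C1-C3 is less advanced than C5-O9. The transition state is central in both paths.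

How is charge spread over the ring atoms at these two saddle points? Begin with the methylene carbon. The charge on C1 at the transition state of the loss of carbon dioxide path, -0.37 e, is more positive than that at the transition state of the loss of a ketene path, -0.45 e. At the carbon bearing the ethyl group and the aryl ring, the charge on C5 at the transition state of the loss of carbon dioxide path, 0.24 e, is more negative than that at the transition state of the loss of a ketene path, 0.35 e. At the carbonyl carbon, the charge on C3 at the transition state of the loss of a ketene path, 0.46 e, is more negative than that at the transition state of the loss of carbon dioxide path, 0.56 e. The ring oxygen remains: the charge on O9 at the transition state of the loss of carbon dioxide path, -0.54 e, is more negative than that at the transition state of the loss of a ketene path, -0.38 e.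

Does the charge on O9 go along with the barrier in this pair?

In this pair the lower barrier in electronic energy above the reactant at its lowest located minimum at ωB97M-V/def2-TZVP//B3LYP-D3(BJ)/def2-SVP in the gas phase goes with the more negative charge on O9 at the transition state.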